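Start with the groups on the reacting atoms, and read them off this drawing: `CC(=O)[C:1]#[N+:6][O-:7].CC(=O)[C:4]#[CH:5]>>CC(=O)[c:1]1[n:6][o:7][c:4](C(C)=O)[cH:5]1`. The step drawn here, read from left to right, is a 1,3-dipolar cycloaddition of a nitrile oxide to an alkyne. What sits on C1? An acetyl group stands on this carbon of the nitrile oxide, and C1 is joined by a triple bond to N6. N6 carries the formal plus charge, and the terminal oxygen O7 carries the formal minus charge. And on the alkyne? C4 bears a second acetyl group, while C5 is the terminal carbon with its one hydrogen. Which bonds are new? Two bonds form: C1-C5 forms between the nitrile oxide carbon and the terminal alkyne carbon, and O7-C4 forms between the oxygen and the alkyne carbon that bears the acetyl group. What becomes of the two triple bonds? C1-N6 drops to a double bond, and C5-C4 drops to a double bond too. The product is an isoxazole, a five-membered ring with the sequence C1, N6, O7, C4, C5, and it has no formal charges. Every structure stays as optimised in the gas phase; a solvent model changes the energy alone; as its zero a barrier has the separated molecules; all barriers rest on electronic energies from B3LYP-D3(BJ)/def2-SVP. This step's barrier is 2.7 kcal/mol in the gas phase and 3.9 kcal/mol in a conductor-like polarizable continuum model of toluene, a shift of +1.2 kcal/mol with the change of medium. Across the 285 steps counted in this class, the median shift of the barrier is +1.1 kcal/mol; eight of ten lie between +0.6 kcal/mol and +1.6 kcal/mol; this step is one of the counted; it lies within that span. Turning to a further step of this class, the barrier in the gas phase plus 1.1 kcal/mol serves as the estimate of the one in the conductor-like model of toluene; the margin that goes with the estimate is 0.5 kcal/mol, the farthest that the span runs from its median; no error of a continuum model is in that margin, only the spread of the shift. Taking this step as the case, 2.7 kcal/mol plus 1.1 kcal/mol is 3.8 kcal/mol; computed in the conductor-like model of toluene, the barrier is 3.9 kcal/mol, so that 0.1 kcal/mol lies between the two, inside the margin; the barrier in the gas phase, left as it is, lies 1.2 kcal/mol from the value computed in the conductor-like model of toluene.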